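Read as drawn, the two reactions share one partner, `[CH2-:1]/[N+:4](C)=[CH:8]/C#N`, with a methyl group on N4, a bare methylene end at C1 and a cyano group on C8. The second partner is a terminal alkyne, `[CH:3]#[C:7]C(F)(F)F` in the trifluoromethyl member and `[CH:3]#[C:7]Cl` in the chloro member, and the one change is the group on C7. C3 carries hydrogen in both. The varied group stands directly on a reacting atom: C8-C7 forms, and C1-C3 forms in the same step. Each reaction gives a five-membered ring, `CN1CC=C(C(F)(F)F)[C@@H]1C#N` and `CN1CC=C(Cl)[C@@H]1C#N`.

The forecaster judged that the shared partner would stay electron-rich despite its cyano group. It reasoned that reactivity would then depend on how well the alkyne accepts electron density. The forecaster expected the trifluoromethyl group to pull down the alkyne's empty orbitals and to make C3 the more electrophilic carbon for attack by C1. It reasoned that chlorine would withdraw inductively but give back some density through its lone pairs, so its net activation would be weaker. The forecaster concluded that the trifluoromethyl alkyne would have the lower barrier and committed to a figure for the gap.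

The level is ωB97M-V/def2-TZVP//B3LYP-D3(BJ)/def2-SVP in the gas phase and the energies are given in electronic energy, unless something else is named; a barrier is counted from the separated molecules. On the ordering of the two members, the blind forecast that the trifluoromethyl member would have the lower barrier holds: the barrier in electronic energy above the separated molecules at ωB97M-V/def2-TZVP//B3LYP-D3(BJ)/def2-SVP in the gas phase for the trifluoromethyl member, -1.7 kcal/mol, is lower than that for the chloro member, 2.6 kcal/mol. The blind forecast of 2.5 kcal/mol for the gap by which the trifluoromethyl member would lie below the other, both barriers taken in electronic energy above the separated molecules at ωB97M-V/def2-TZVP//B3LYP-D3(BJ)/def2-SVP in the gas phase, came out 1.8 kcal/mol too small, which counts as a hit. Set side by side, the barrier in electronic energy above the separated molecules at ωB97M-V/def2-TZVP//B3LYP-D3(BJ)/def2-SVP in the gas phase of the chloro member lies 4.3 kcal/mol above that of the trifluoromethyl member.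

The transition states come next. By bond order is meant the Wiberg bond order in the IAO basis, at B3LYP-D3(BJ)/def2-SVP. The change sits on C7, and the bond to ask about is C8-C7, with C1-C3 beside it. At the transition state of the trifluoromethyl member, C1-C3 and C8-C7 are about equally far along, and C1-C3 and C8-C7 are about equally far along at the transition state of the chloro member. Across the pair, the two members are about the same in the mean share of their change in bond order that the two forming bonds have made, the share of its change in bond order that C8-C7 has made, the share of its change in bond order that C1-C3 has made and the synchronicity, all at the transition state. In position along the path, the transition state is early in both members.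

There remains the end of the step, where the reaction energy in electronic energy between the separate, relaxed molecules of the two sides at ωB97M-V/def2-TZVP//B3LYP-D3(BJ)/def2-SVP in the gas phase for the trifluoromethyl member, -83.4 kcal/mol, and that for the chloro member, -83.6 kcal/mol, are about the same. Last comes the same pair of members once again: the barrier in electronic energy above the separated molecules at B3LYP-D3(BJ)/def2-SVP in the gas phase for the chloro member, 0.3 kcal/mol, is higher than that for the trifluoromethyl member, -4.2 kcal/mol.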